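The question is how high the barrier of the step `C/[CH:6]=[N:9]\[N:5](N)[C:4](N)=O>>C[CH:6](/[N:9]=[N:5]/N)[C:4](N)=O` lies and what its transition state looks like. The forecaster could see the two structures, the bonds that change, the level, the medium and the question; it could see no number of the calculation.

In the reactant C4 is the carbon of a carbonyl group with an amino group on it, and C4 is bonded to N5. N5 also bears an amino group and is joined to N9, and N9 is double-bonded to C6, which bears a methyl group. In the product C4 is bonded to C6, and N5 and N9 are joined by a double bond. Across the step C4-C6 forms, N5-C4 breaks, N5-N9 rises to a double bond and C6-N9 drops to a single bond. These four bonds link C4, N5, N9 and C6 in a ring of four atoms at the transition state.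

The forecaster argued that a shift of carbon through a ring of four atoms should be intrinsically costly. It reasoned that the carbonyl group on C4 could accept electron density during the migration, and that the amino group on C4 should support the electron-poor carbon. The lone pair on N5 should push electrons into the forming nitrogen-nitrogen double bond. The forecaster thought that conjugation between N5 and the carbonyl group would be lost in the product. The forecaster concluded that these costs should outweigh the help in the barrier.

The forecaster reasoned that C4-C6 should remain long at the transition state, since carbon-carbon bond formation across the four-membered arrangement should lag. It expected N5-C4 to be stretched from its short starting distance, so that the two partial bonds would be of like extension. The forecaster thought that the methyl group on C6 would help C6 accept the migrating carbon. The forecaster concluded that the transition state would be central.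

Energies are given in electronic energy at ωB97M-V/def2-TZVP//B3LYP-D3(BJ)/def2-SVP in the gas phase, unless something else is named, and a barrier is counted from the minimum at the reactant end of the path. On this path the calculation gives a barrier of 63.1 kcal/mol in electronic energy above the minimum at the reactant end of the path at ωB97M-V/def2-TZVP//B3LYP-D3(BJ)/def2-SVP in the gas phase. The blind forecast of 45.0 kcal/mol for the barrier in electronic energy above the minimum at the reactant end of the path at ωB97M-V/def2-TZVP//B3LYP-D3(BJ)/def2-SVP in the gas phase lies 18.1 kcal/mol under the calculated value. For the whole step the calculation arrives at a reaction energy in electronic energy between the minima at the two ends of the path at ωB97M-V/def2-TZVP//B3LYP-D3(BJ)/def2-SVP in the gas phase that comes to -11.4 kcal/mol.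

Next come the two distances at the heart of the shift. The new bond has a C4-C6 distance of 1.55 Å at the product end of the path, and the saddle point shows a C4-C6 distance of 2.12 Å at the transition state. The forecast of 2.10 Å for C4-C6 is 0.02 Å shorter than the calculated value and counts as a hit. The bond that breaks starts from an N5-C4 distance of 1.40 Å at the reactant end of the path, and the saddle point shows an N5-C4 distance of 1.65 Å at the transition state. The forecast of 1.95 Å for N5-C4 is 0.30 Å longer than the calculated value.

By bond order is meant the Wiberg bond order in the IAO basis, by charge the IAO charge, at B3LYP-D3(BJ)/def2-SVP. The migrating carbon is bound through C4-C6 with a bond order of 0.36 at the transition state and N5-C4 with a bond order of 0.66. The remaining two bonds of the ring stand at N5-N9 with a bond order of 1.51 and C6-N9 with a bond order of 1.26. In the ring, C4 carries 0.47 e on C4 at the reactant end of the path, then 0.41 e on C4 at the transition state. N5 carries -0.05 e on N5 at the reactant end of the path, then 0.11 e on N5 at the transition state. C6 carries 0.04 e on C6 at the reactant end of the path, then -0.13 e on C6 at the transition state. C4-C6 has made 39% of its change in bond order, and N5-C4 has made 39% of its change in bond order. Along the path C4-C6 and N5-C4 change together, and the path runs in one stage. On the position of the saddle point along the path, the blind forecast that the transition state would be central does not hold: the saddle point is early.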